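`C/[N+:2]([CH2-:9])=[CH:1]/C.C/[CH:6]=[CH:3]\CO`

Two new carbon-carbon bonds have to be made here, C1-C6 and C9-C3, and the whole step as drawn is `C/[N+:2]([CH2-:9])=[CH:1]/C.C/[CH:6]=[CH:3]\CO>>C[N:2]1[CH2:9][C@@H:3](CO)[C@@H:6](C)[C@H:1]1C`. Neither partner loses an atom. C1-N2 drops to a single bond, and C6-C3 drops to a single bond.

Take the partners one at a time. One partner is `C/[N+:2]([CH2-:9])=[CH:1]/C`. Its nitrogen N2 carries a formal plus charge, a methyl group and a double bond to C1, and C1 carries a methyl group of its own and a hydrogen. The methylene end C9, also on N2, carries the formal minus charge. The other partner is `C/[CH:6]=[CH:3]\CO`. Its double bond joins C6, which bears a methyl group, to C3, which bears a hydroxymethyl group. Read off the labels, C1 goes to C6 and C9 goes to C3, so each end of the three-atom unit C1, N2, C9 meets one end of the alkene.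

The product is `C[C@@H:6]1[C@H:3](CO)[CH2:9][N:2](C)[C@@H:1]1C`, a saturated ring of five atoms with one nitrogen in it. Going round that ring one meets N2, C9, C3, C6 and C1, with the methyl group still on N2 and the hydroxymethyl group on C3.

The step drawn here, read from left to right, is a 1,3-dipolar cycloaddition of an azomethine ylide to an alkene.

The transition state in the calculation has the exo shape, with the methyl group on the alkene as the reference group. The path has a single stage.

For reading the path, energies are given in electronic energy at B3LYP-D3(BJ)/def2-SVP in the gas phase and a barrier is counted from the complex of the two partners, unless something else is named. Bond progress comes in too, and the bond orders are of Wiberg's kind, in the IAO basis.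

The distances to watch are C1-C6 and C9-C3. 27% of the way along the stretch of the path in which the bonds change, the electronic energy at B3LYP-D3(BJ)/def2-SVP in the gas phase lies 9.2 kcal/mol above the complex of the two partners; C1-C6 measures 2.58 Å (bond order 0.14), C9-C3 measures 2.72 Å (0.14).

Where does the transition state lie? The transition state is reached at 43% of the stretch of the path in which the bonds change. How high is the barrier at that point? The climb comes out as an 11.1 kcal/mol barrier at B3LYP-D3(BJ)/def2-SVP in the gas phase, in electronic energy, above the complex of the two partners. Beside it stands an 11.2 kcal/mol barrier at ωB97M-V/def2-TZVP//B3LYP-D3(BJ)/def2-SVP in the gas phase, in electronic energy, above the complex of the two partners. How far have the bond changes come by then? Judged by how far the bond changes have come at the transition state, 30% on average (under 40% early, over 60% late), the transition state is early; the per cent of the stretch says where it lies on the way, which is another measure.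

On the far side of the barrier, C1-C6 and C9-C3 are the bonds to read again. 74% of the way along the stretch of the path in which the bonds change, the electronic energy at B3LYP-D3(BJ)/def2-SVP in the gas phase lies 5.2 kcal/mol below the complex of the two partners; C1-C6 measures 1.93 Å (bond order 0.75), C9-C3 measures 2.13 Å (0.70). From the point at 74% of that stretch the energy has 43.0 kcal/mol yet to fall to the minimum at the product end of the path. The step has a reaction energy of -48.2 kcal/mol at B3LYP-D3(BJ)/def2-SVP in the gas phase, in electronic energy, between the minima at the two ends of the path. For steps of this kind the more reliable ωB97M-V/def2-TZVP puts the reaction energy about 9 kcal/mol lower than B3LYP-D3(BJ)/def2-SVP does, which would make it about -57 kcal/mol for this step.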